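`COC(OC)[C:3]#[C:9][C:4](C)(C)[O:6][S:2]C`

A ring of five atoms, C3, C9, C4, O6 and S2, carries the bond changes at the saddle point of the step `COC(OC)[C:3]#[C:9][C:4](C)(C)[O:6][S:2]C>>COC(OC)[C:3](=[C:9]=[C:4](C)C)[S@@:2](C)=[O:6]`. The step drawn here, read from left to right, is a [2,3]-sigmatropic rearrangement of a propargylic sulfenate to an allenyl sulfoxide. In the reactant, S2 bears a methyl group and is joined to O6; O6 is joined to C4, a carbon with two methyl groups; C4 is joined to C9, and C9 is tied by a triple bond to C3, which carries the carbon with the two methoxy groups. In the product, S2 is bonded to C3 and holds O6 as the oxygen of a sulfoxide. C3-S2 forms and C4-O6 breaks. O6-S2 rises to a double bond, and C9-C4 rises to a double bond. C3-C9, drawn triple on the left, is drawn double on the right, and C3, C9 and C4 are the allene of the product.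

The saddle point and the minima on both sides were optimised at B3LYP-D3(BJ)/def2-SVP, and every other level here is a single point on those geometries. How high is the barrier at that level? What does each of the other levels do to it? And what becomes of the reaction energy across the same levels? What follows is electronic energy at B3LYP-D3(BJ)/def2-SVP in the gas phase, with each barrier counted from the reactant at its lowest located minimum, wherever nothing else is named.

One single point keeps the functional of the optimisation and changes the basis set. From B3LYP-D3(BJ)/def2-SVP to B3LYP-D3(BJ)/def2-TZVP//B3LYP-D3(BJ)/def2-SVP the barrier, counted from the reactant at its lowest located minimum, falls by 3.7 kcal/mol; both barriers are in electronic energy in the gas phase. A second functional comes in with two basis sets, and each of the two has its own shift. From B3LYP-D3(BJ)/def2-SVP to M06-2X/6-311+G(d,p)//B3LYP-D3(BJ)/def2-SVP the barrier, counted from the reactant at its lowest located minimum, rises by 4.2 kcal/mol; both barriers are in electronic energy in the gas phase. With the other basis set of that pair, from B3LYP-D3(BJ)/def2-SVP to M06-2X/def2-TZVP//B3LYP-D3(BJ)/def2-SVP the barrier, counted from the reactant at its lowest located minimum, rises by 2.5 kcal/mol; both barriers are in electronic energy in the gas phase. The two remaining levels are a third and a fourth functional, each with the basis set of the first single point. From B3LYP-D3(BJ)/def2-SVP to ωB97M-V/def2-TZVP//B3LYP-D3(BJ)/def2-SVP the barrier, counted from the reactant at its lowest located minimum, moves by 0.4 kcal/mol: the two values count as about the same; both barriers are in electronic energy in the gas phase. For the last of them, from B3LYP-D3(BJ)/def2-SVP to ωB97X-D/def2-TZVP//B3LYP-D3(BJ)/def2-SVP the barrier, counted from the reactant at its lowest located minimum, moves by 0.7 kcal/mol: the two values count as about the same; both barriers are in electronic energy in the gas phase.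

With the shifts told, the barriers themselves stand in the same order of levels, opening with the geometry's own. With the saddle point and the minima on both sides kept as optimised at B3LYP-D3(BJ)/def2-SVP, the barrier in electronic energy above the reactant at its lowest located minimum in the gas phase comes to 17.4 kcal/mol at B3LYP-D3(BJ)/def2-SVP, 13.7 kcal/mol at B3LYP-D3(BJ)/def2-TZVP, 21.6 kcal/mol at M06-2X/6-311+G(d,p), 19.9 kcal/mol at M06-2X/def2-TZVP, 17.8 kcal/mol at ωB97M-V/def2-TZVP and 18.1 kcal/mol at ωB97X-D/def2-TZVP.

Now the reaction energies, in the same order of levels, for the step from the sulfenate to the sulfoxide. The calculation gives a reaction energy of 4.3 kcal/mol in electronic energy between the reactant and the product, each at its lowest located minimum at B3LYP-D3(BJ)/def2-SVP in the gas phase. Next comes a reaction energy of -8.0 kcal/mol in electronic energy between the reactant and the product, each at its lowest located minimum at B3LYP-D3(BJ)/def2-TZVP//B3LYP-D3(BJ)/def2-SVP in the gas phase. Then stand a reaction energy of 7.2 kcal/mol in electronic energy between the reactant and the product, each at its lowest located minimum at M06-2X/6-311+G(d,p)//B3LYP-D3(BJ)/def2-SVP in the gas phase and a reaction energy of -1.0 kcal/mol in electronic energy between the reactant and the product, each at its lowest located minimum at M06-2X/def2-TZVP//B3LYP-D3(BJ)/def2-SVP in the gas phase. The sequence closes with a reaction energy of -3.1 kcal/mol in electronic energy between the reactant and the product, each at its lowest located minimum at ωB97M-V/def2-TZVP//B3LYP-D3(BJ)/def2-SVP in the gas phase and a reaction energy of -6.0 kcal/mol in electronic energy between the reactant and the product, each at its lowest located minimum at ωB97X-D/def2-TZVP//B3LYP-D3(BJ)/def2-SVP in the gas phase.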